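In `[CH:9]#[N+:3][CH2-:7]` a central nitrogen joins two carbon ends, the methylene C7 with its formal negative charge and the methine C9. In `COC(=O)[C:2](OC(C)=O)=[CH2:1]` the alkene runs from the unsubstituted methylene C1 to C2. C2 bears both a methyl ester group and an acetoxy group. Two bonds form, C9-C2 and C7-C1, while C9-N3 drops to a double bond and C2-C1 drops to a single bond. The product `COC(=O)[C@@:2]1(OC(C)=O)[CH:9]=[N:3][CH2:7][CH2:1]1` is a five-membered ring whose C2 carries four non-hydrogen neighbours.

From the structures one would expect the two new bonds to close in one event. The forecaster reasoned that a parent dipole of this kind should lie high in energy and should react very readily. It reasoned that the ester group would pull electron density from the alkene, so the addition should be fast. The forecaster thought that building the quaternary centre at C2 would add some cost, so that a small but positive barrier should remain. For the reaction energy the forecaster argued that two strong single bonds would replace two weaker pi bonds, and that the cyclic imine should be a stable product, so the step should release a great deal of energy.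

A convention is needed at this point: energies are given in electronic energy at ωB97M-V/def2-TZVP//B3LYP-D3(BJ)/def2-SVP in the gas phase, unless something else is named, and a barrier is counted from the separated molecules. For the saddle point with the methyl ester's carbonyl group s-cis to the reacting double bond, the calculation gives a 4.6 kcal/mol barrier in electronic energy above the separated molecules at ωB97M-V/def2-TZVP//B3LYP-D3(BJ)/def2-SVP in the gas phase. On the height of the climb, the blind forecast of 7.0 kcal/mol for the barrier in electronic energy above the separated molecules at ωB97M-V/def2-TZVP//B3LYP-D3(BJ)/def2-SVP in the gas phase was 2.4 kcal/mol too high. Across the whole step there is a reaction energy of -76.8 kcal/mol in electronic energy between the separate, relaxed molecules of the two sides at ωB97M-V/def2-TZVP//B3LYP-D3(BJ)/def2-SVP in the gas phase. The blind forecast of -63.0 kcal/mol for the reaction energy in electronic energy between the separate, relaxed molecules of the two sides at ωB97M-V/def2-TZVP//B3LYP-D3(BJ)/def2-SVP in the gas phase was 13.8 kcal/mol too high.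

The same saddle point can be quoted from another starting point. The two partners form a complex on their way to the saddle point, and from there the count yields a 10.2 kcal/mol barrier in electronic energy above the complex of the two partners at ωB97M-V/def2-TZVP//B3LYP-D3(BJ)/def2-SVP in the gas phase. At the level of the geometry itself, counted from the complex of the two partners the barrier in electronic energy at B3LYP-D3(BJ)/def2-SVP in the gas phase is 8.4 kcal/mol higher than counted from the separated molecules. One caution: in a basis of this size each partner borrows the other's basis functions once the two are close, which lowers the complex and the transition state by a few kcal/mol against the separated molecules (basis-set superposition).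

The remaining variable is the level applied to the fixed geometries: with the saddle point and the minima on both sides kept as optimised at B3LYP-D3(BJ)/def2-SVP, the barrier in electronic energy above the separated molecules in the gas phase comes to -0.1 kcal/mol at B3LYP-D3(BJ)/def2-SVP, 2.7 kcal/mol at B3LYP-D3(BJ)/def2-TZVP, 4.8 kcal/mol at M06-2X/def2-TZVP, 5.9 kcal/mol at ωB97X-D/def2-TZVP and 4.6 kcal/mol at ωB97M-V/def2-TZVP. Expressed as shifts, set against B3LYP-D3(BJ)/def2-SVP, B3LYP-D3(BJ)/def2-TZVP//B3LYP-D3(BJ)/def2-SVP raises the barrier, counted from the separated molecules, by 2.8 kcal/mol, both in electronic energy in the gas phase. With another functional, set against B3LYP-D3(BJ)/def2-SVP, M06-2X/def2-TZVP//B3LYP-D3(BJ)/def2-SVP raises the barrier, counted from the separated molecules, by 4.9 kcal/mol, both in electronic energy in the gas phase. Finally, set against B3LYP-D3(BJ)/def2-SVP, ωB97X-D/def2-TZVP//B3LYP-D3(BJ)/def2-SVP raises the barrier, counted from the separated molecules, by 6.0 kcal/mol, both in electronic energy in the gas phase.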